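In `Clc1cccc([C:2]#[N+:9][O-:7])c1.COC[C:5]#[CH:1]>>COC[c:5]1[c:2](-c2cccc(Cl)c2)[n:9][o:7][cH:1]1` two bonds have to be made, C2-C5 and O7-C1, and none is drawn as breaking. C2 carries the chlorophenyl ring and C5 the methoxymethyl group, while C1 is the alkyne end that keeps its hydrogen. O7 bears a formal negative charge and N9 a formal positive one. The product holds a five-membered ring of C5, C2, N9, O7 and C1. The triple bonds C2-N9 and C5-C1 both end up as bonds of that ring.

The step drawn here, read from left to right, is a 1,3-dipolar cycloaddition of a nitrile oxide to an alkyne.

Three questions are open. How high is the saddle point between these structures? In which kind of energy is that height quoted? From which starting point is it counted?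

To fix the terms, what follows is electronic energy at ωB97M-V/def2-TZVP on geometries from B3LYP-D3(BJ)/def2-SVP in the gas phase, with each barrier counted from the separated molecules, wherever nothing else is named. The calculation gives the step a barrier that comes to 14.0 kcal/mol above the separated molecules, in electronic energy at ωB97M-V/def2-TZVP//B3LYP-D3(BJ)/def2-SVP in the gas phase.

Zero-point energy is the first correction to place, and going from electronic energy to electronic energy with zero-point energy at B3LYP-D3(BJ)/def2-SVP in the gas phase moves the barrier, counted from the separated molecules, by 0.6 kcal/mol: the two values count as about the same. Enthalpy is the next kind, and going from electronic energy to enthalpy at B3LYP-D3(BJ)/def2-SVP in the gas phase moves the barrier, counted from the separated molecules, by 0.3 kcal/mol: the two values count as about the same. Free energy comes after that, and here the calculation places a barrier that comes to 27.0 kcal/mol above the separated molecules, in free energy (harmonic, 1 atm) at ωB97M-V/def2-TZVP//B3LYP-D3(BJ)/def2-SVP in the gas phase. The treatment of the low modes is a separate choice, and it gives a barrier that comes to 28.2 kcal/mol above the separated molecules, in free energy (low modes after Grimme, 1 atm) at ωB97M-V/def2-TZVP//B3LYP-D3(BJ)/def2-SVP in the gas phase.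

The standard state is the reference concentration at which each dissolved species is taken when its free energy is quoted. With the standard state taken as a concentration, the harmonic treatment gives a barrier that comes to 25.1 kcal/mol above the separated molecules, in free energy (harmonic, 1 M) at ωB97M-V/def2-TZVP//B3LYP-D3(BJ)/def2-SVP in the gas phase. The low-mode treatment then comes to a barrier that comes to 26.3 kcal/mol above the separated molecules, in free energy (low modes after Grimme, 1 M) at ωB97M-V/def2-TZVP//B3LYP-D3(BJ)/def2-SVP in the gas phase.

All of these barriers start from the separated molecules. The two partners can also meet beforehand, and the complex they form is a starting point of its own. Counted from that complex, the calculation arrives at a barrier that comes to 20.7 kcal/mol above the complex of the two partners, in electronic energy at ωB97M-V/def2-TZVP//B3LYP-D3(BJ)/def2-SVP in the gas phase. In free energy, the same starting point gives a barrier that comes to 21.9 kcal/mol above the complex of the two partners, in free energy (harmonic, 1 atm) at ωB97M-V/def2-TZVP//B3LYP-D3(BJ)/def2-SVP in the gas phase.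

How far apart do the two zeros lie? Counted from the complex of the two partners the barrier in electronic energy at B3LYP-D3(BJ)/def2-SVP in the gas phase is 9.3 kcal/mol higher than counted from the separated molecules. The depth of the complex is no sharp number here: in a double-zeta basis close partners borrow each other's basis functions, and that lowers both the complex and the transition state by a few kcal/mol against the separated molecules.

The path has a -74.3 kcal/mol reaction energy between the minima at the two ends of the path, in electronic energy at B3LYP-D3(BJ)/def2-SVP in the gas phase. The step has a -79.1 kcal/mol reaction energy between the minima at the two ends of the path, in electronic energy at ωB97M-V/def2-TZVP//B3LYP-D3(BJ)/def2-SVP in the gas phase.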